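`C=C[C:6]([CH:7]=[CH2:4])=[O:3].C1C[CH:2]=[CH:8]1>>C=C[C:6]1=[CH:7][CH2:4][C@H:8]2CC[C@H:2]2[O:3]1`

`C1CC1[C:6]([CH:7]=[CH2:4])=[O:3].C1C[CH:2]=[CH:8]1>>C1CC1[C:6]1=[CH:7][CH2:4][C@H:8]2CC[C@H:2]2[O:3]1`

The two reactions drawn here belong to one class: read from left to right, each is a hetero-Diels-Alder reaction of a heterodiene with an alkene.

One group is swapped between these two drawings: the vinyl member carries a vinyl group on C6, and the cyclopropyl member carries a cyclopropyl ring on that same atom. The vinyl member starts from divinyl ketone, the cyclopropyl member from cyclopropyl vinyl ketone. In each ketone the heterodiene is the chain O3, C6, C7, C4: the carbonyl group and the vinyl arm that reacts. The partner in both reactions is cyclobutene, and its ring double bond, C8-C2, is the alkene. In both reactions two bonds form, C4-C8 and O3-C2, and no bond breaks outright. C6-O3, C4-C7 and C8-C2 each drop to a single bond, and C7-C6 rises to a double bond. The changed group therefore sits directly on a heterodiene atom. C6 takes on no new partner, but it stands next to O3, the atom that bonds to C2. Each product has a new ring of six atoms, O3, C2, C8, C4, C7 and C6, fused along C8-C2 to the four-membered ring that remains of cyclobutene. The group on C6 comes through intact in both products.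

Either member's barrier starts from the separated molecules; the barriers are told in electronic energy, all of them at B3LYP-D3(BJ)/def2-SVP; one set of geometries, from the gas phase, serves both media; which barrier is the lower is said only for gaps over 1.0 kcal/mol.

The vinyl member comes to a barrier of 12.0 kcal/mol in the gas phase, the cyclopropyl member to one of 13.7 kcal/mol; the vinyl member's is the lower by 1.7 kcal/mol.

For the vinyl member the barrier in a conductor-like polarizable continuum model of toluene is 12.5 kcal/mol, for the cyclopropyl member it is 14.3 kcal/mol; between the two lies a gap of 1.8 kcal/mol, the vinyl member being the lower.

The barriers move by +0.5 kcal/mol for the vinyl member and by +0.6 kcal/mol for the cyclopropyl member between the gas phase and the conductor-like model of toluene; with its sign, as the cyclopropyl member's barrier less the vinyl member's, the gap reads +1.7 kcal/mol and then +1.8 kcal/mol: a move of 0.1 kcal/mol.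

With 110 pairs of 138 reactions of this class counted, 0.5 kcal/mol is the median size of a barrier's move and 0.2 kcal/mol that of a gap's; eight of ten gaps move by 0.6 kcal/mol or less; the order that is called in the gas phase, in 65 pairs, stands in the conductor-like model of toluene in 63, is turned round in none and is too close to call in 2; this pair is one of those counted.

If a further pair of this class is in question, the gap in the conductor-like model of toluene is estimated as the gap in the gas phase, plus or minus 0.6 kcal/mol in eight cases of ten; the barriers themselves move at least twice as far: 0.5 kcal/mol in the median against 0.2 kcal/mol; what is counted is how the change of medium carries through a pair, not the error of the continuum model.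

For this pair the gap's move is 0.1 kcal/mol: within the 0.6 kcal/mol of eight in ten; the vinyl member has the lower barrier in the gas phase and in the conductor-like model of toluene alike: the order holds.

How often such an estimate holds was counted on some computed cases of the class; for further cases it may hold less often.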